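A: In `CCO[C:4](CCC/[CH:1]=[CH:3]/[CH:9]=[CH2:5])=[CH2:8]>>CCO[C@:4]12CCC[C@@H:1]1[CH:3]=[CH:9][CH2:5][CH2:8]2`, the bonds to make are C5-C8 and C1-C4. As drawn, no bond breaks outright. C5-C9 drops to a single bond, C3-C1 drops to a single bond, C8-C4 drops to a single bond, and C9-C3 rises to a double bond.

B: Where do those atoms sit in the chain?

A: C1, C3, C9 and C5 form a four-carbon unit with two double bonds, and C5 is its methylene end. C4 and C8 form a third double bond, with C8 as a methylene end. Three methylene groups link C1 to C4, and an ethoxy group stands on C4.

B: And the product?

A: The product holds a six-membered ring fused to a five-membered ring. The ethoxy group stays on C4, now a ring-fusion carbon, and C1 is the other one.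

A: As drawn, from left to right, this step is an intramolecular Diels-Alder reaction.

B: What is open, then? How high is the saddle point, from where is that height counted, and how far does the number move with the level and the medium?

A: The transition state in the calculation has a trans ring fusion. Energies are given in electronic energy at ωB97M-V/def2-TZVP//B3LYP-D3(BJ)/def2-SVP in the gas phase and a barrier is counted from the reactant at its lowest located minimum, unless something else is named.

B: Then how high?

A: The climb comes to a 33.5 kcal/mol barrier above the reactant at its lowest located minimum, in electronic energy at ωB97M-V/def2-TZVP//B3LYP-D3(BJ)/def2-SVP in the gas phase.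

B: This is one molecule, with one reactant. What other starting point is there?

A: The path has its own reactant end. Counted from there, the step has a 28.9 kcal/mol barrier above the minimum at the reactant end of the path, in electronic energy at ωB97M-V/def2-TZVP//B3LYP-D3(BJ)/def2-SVP in the gas phase.

B: Now the level. What do the same geometries give at other levels?

A: The barrier in electronic energy above the reactant at its lowest located minimum in the gas phase, always with the saddle point and the minima on both sides as optimised at B3LYP-D3(BJ)/def2-SVP, comes to 28.7 kcal/mol at B3LYP-D3(BJ)/def2-SVP, 25.9 kcal/mol at PBE0-D3(BJ)/def2-SVP, 32.0 kcal/mol at ωB97X-D/def2-SVP and 33.5 kcal/mol at ωB97M-V/def2-TZVP.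

B: And the shifts against the level used for the geometries?

A: Set against B3LYP-D3(BJ)/def2-SVP, PBE0-D3(BJ)/def2-SVP//B3LYP-D3(BJ)/def2-SVP lowers the barrier, counted from the reactant at its lowest located minimum, by 2.8 kcal/mol; both barriers are in electronic energy in the gas phase. Next, set against B3LYP-D3(BJ)/def2-SVP, ωB97X-D/def2-SVP//B3LYP-D3(BJ)/def2-SVP raises the barrier, counted from the reactant at its lowest located minimum, by 3.3 kcal/mol; both barriers are in electronic energy in the gas phase.

B: What does a continuum medium do to the barrier?

A: At B3LYP-D3(BJ)/def2-SVP, in electronic energy, a conductor-like polarizable continuum model of acetonitrile in place of the gas phase moves the barrier, counted from the reactant at its lowest located minimum, by 0.3 kcal/mol: the two values count as about the same.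

B: And the other model of that medium?

A: At B3LYP-D3(BJ)/def2-SVP, in electronic energy, the SMD (solvation model based on density) continuum model of acetonitrile in place of the gas phase moves the barrier, counted from the reactant at its lowest located minimum, by 0.2 kcal/mol: the two values count as about the same.

B: The second medium?

A: At B3LYP-D3(BJ)/def2-SVP, in electronic energy, a conductor-like polarizable continuum model of toluene in place of the gas phase moves the barrier, counted from the reactant at its lowest located minimum, by 0.2 kcal/mol: the two values count as about the same.

B: Its other model?

A: At B3LYP-D3(BJ)/def2-SVP, in electronic energy, the SMD (solvation model based on density) continuum model of toluene in place of the gas phase moves the barrier, counted from the reactant at its lowest located minimum, by 0.1 kcal/mol: the two values count as about the same.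

B: Where does the step lead?

A: The step has a -30.5 kcal/mol reaction energy between the minima at the two ends of the path, in electronic energy at ωB97M-V/def2-TZVP//B3LYP-D3(BJ)/def2-SVP in the gas phase. The path shows a -25.8 kcal/mol reaction energy between the minima at the two ends of the path, in electronic energy at B3LYP-D3(BJ)/def2-SVP in the gas phase.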